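`C[CH2:1][CH2:8][S@@:9](C)=[O:6]`

Let us start with the bonds on the board. H1-C1 breaks, H1-O6 forms, and C8-S9 breaks; the drawn structures also show that C1-C8 rises to a double bond and S9-O6 drops to a single bond. The whole step is `C[CH2:1][CH2:8][S@@:9](C)=[O:6]>>C[CH:1]=[CH2:8].C[S:9][OH:6]`.

We read the connectivity off the sulfoxide `C[CH2:1][CH2:8][S@@:9](C)=[O:6]`. S9 carries a methyl group, the oxygen O6 and the methylene C8. C8 is joined to C1, and C1 holds H1 along with its own methyl group. So O6 and H1 are the two ends of a chain that runs O6, S9, C8, C1, H1. When O6 takes up H1, that chain closes on itself, and at the saddle point the reacting atoms form a ring of five atoms. On the other side we have two separate molecules, the alkene `[CH2:8]=[CH:1]C` and `C[S:9][OH:6]`, in which the former H1 now sits on O6.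

The saddle point and the minima on both sides were optimised at B3LYP-D3(BJ)/def2-SVP in the gas phase. Every other level we look at is a single point on those geometries. That leaves us with open questions. How high is the climb from the sulfoxide to this five-membered arrangement? How much does that number move when we exchange the functional and keep the structures?

We need a convention to talk about energies: energies are given in electronic energy at B3LYP-D3(BJ)/def2-SVP in the gas phase, unless something else is named, and a barrier is counted from the reactant at its lowest located minimum.

For the climb itself the calculation gives a 24.6 kcal/mol barrier in electronic energy above the reactant at its lowest located minimum at B3LYP-D3(BJ)/def2-SVP in the gas phase. Now we go through the other functionals one by one. With the same functional stripped of its correction term we obtain a 24.4 kcal/mol barrier in electronic energy above the reactant at its lowest located minimum at B3LYP/def2-SVP//B3LYP-D3(BJ)/def2-SVP in the gas phase. The next functional on our list yields a 26.8 kcal/mol barrier in electronic energy above the reactant at its lowest located minimum at PBE0-D3(BJ)/def2-SVP//B3LYP-D3(BJ)/def2-SVP in the gas phase. The third one yields a 29.1 kcal/mol barrier in electronic energy above the reactant at its lowest located minimum at ωB97M-V/def2-SVP//B3LYP-D3(BJ)/def2-SVP in the gas phase.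

What about the two separated products against the sulfoxide? At the geometry's own level the calculation gives a reaction energy of 11.2 kcal/mol in electronic energy between the separate, relaxed molecules of the two sides at B3LYP-D3(BJ)/def2-SVP in the gas phase. Then come a reaction energy of 5.7 kcal/mol in electronic energy between the separate, relaxed molecules of the two sides at B3LYP/def2-SVP//B3LYP-D3(BJ)/def2-SVP in the gas phase and a reaction energy of 15.8 kcal/mol in electronic energy between the separate, relaxed molecules of the two sides at PBE0-D3(BJ)/def2-SVP//B3LYP-D3(BJ)/def2-SVP in the gas phase. The remaining functional gives a reaction energy of 10.0 kcal/mol in electronic energy between the separate, relaxed molecules of the two sides at ωB97M-V/def2-SVP//B3LYP-D3(BJ)/def2-SVP in the gas phase.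

Back to the barrier, now as shifts against the geometry's own level, in the same order. According to the calculation, going from B3LYP-D3(BJ)/def2-SVP to B3LYP/def2-SVP//B3LYP-D3(BJ)/def2-SVP, in electronic energy in the gas phase, moves the barrier, counted from the reactant at its lowest located minimum, by 0.2 kcal/mol, which counts as about the same. For the next functional, going from B3LYP-D3(BJ)/def2-SVP to PBE0-D3(BJ)/def2-SVP//B3LYP-D3(BJ)/def2-SVP, in electronic energy in the gas phase, raises the barrier, counted from the reactant at its lowest located minimum, by 2.2 kcal/mol. And for the third, going from B3LYP-D3(BJ)/def2-SVP to ωB97M-V/def2-SVP//B3LYP-D3(BJ)/def2-SVP, in electronic energy in the gas phase, raises the barrier, counted from the reactant at its lowest located minimum, by 4.5 kcal/mol.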